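How high is the barrier of the step `O=[N+]([O-])c1ccc([C:9]2=[CH:1][CH2:4][S:8](=O)(=O)[CH2:6][CH:10]=[CH:3]2)cc1>>O=[N+]([O-])c1ccc(/[C:9]([CH:1]=[CH2:4])=[CH:3]/[CH:10]=[CH2:6])cc1.O=[S:8]=O`, and what does its transition state look like?

Let us start with what the forecaster had in hand. It saw the drawn structures and was told which bonds change. No number of the calculation reached it, and no geometry of the saddle point either. The step drawn here, read from left to right, is a cheletropic loss of sulfur dioxide from a 2,7-dihydrothiepine 1,1-dioxide to a hexa-1,3,5-triene whose middle double bond is cis along the chain.

Read the left side slowly. The ring holds seven atoms, six carbons and the sulfur S8, which also carries two oxygens. S8 is bound to the two methylene carbons C4 and C6. C1 is double-bonded to C9, C3 is double-bonded to C10, and a single bond joins C9 and C3. The aryl ring with its nitro group stands on C9. On the way to the right side, C4-S8 and C6-S8 break. C4-C1, C10-C6 and C9-C3 each rise to a double bond, while C1-C9 and C3-C10 drop to single bonds.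

Now the forecaster's reasoning. The forecaster judged that a seven-membered sulfone should shed sulfur dioxide easily. The forecaster inferred its barrier from that ease. It reasoned that a conjugated triene and a stable sulfur dioxide should lie downhill of the ring. It concluded that both bonds would be stretched but still partly intact at a central transition state. The forecaster argued that the aryl group on C9 should act on the two breaking bonds only indirectly. It thought the new C4-C1 double bond would get some conjugative help from that carbon, and it expected C4-S8 to be stretched more than C6-S8.

Now to the calculation, and lengths come first. The optimised structure has C4-S8 at 1.85 Å at the reactant end of the path and C6-S8 at 1.85 Å. At the saddle point the calculation places C4-S8 at 2.52 Å at the transition state. The forecast of 2.45 Å for C4-S8 is 0.07 Å shorter than the calculated value and counts as a hit. On the other side of the sulfur, the same structure has C6-S8 at 2.26 Å. The forecast of 2.30 Å for C6-S8 is 0.04 Å longer than the calculated value and counts as a hit.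

How far have those two bonds come? By bond order is meant the Wiberg bond order in the IAO basis, by charge the IAO charge, at B3LYP-D3(BJ)/def2-SVP. The saddle point carries a bond order of 0.19 for C4-S8 at the transition state and a bond order of 0.33 for C6-S8. C4-S8 has made 74% of its change in bond order, and C6-S8 has made 57% of its change in bond order. On average the two breaking bonds stand at 66% of their change in bond order. The blind forecast that the transition state would be central does not hold: the saddle point is late. Along the path the bonds change in one stage, with a synchronicity of 0.88 at the transition state.

The carbon framework moves in the same step. Its three gaining bonds stand with a bond order of 1.61 for C4-C1 at the transition state, a bond order of 1.43 for C9-C3 and a bond order of 1.45 for C10-C6. Beside them come a bond order of 1.25 for C1-C9 and a bond order of 1.37 for C3-C10.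

Look at the charges next, each beside its value in the reactant. The sulfur shows S8 with a charge of 1.91 e at the reactant end of the path and S8 with a charge of 1.47 e at the transition state. One carbon end shows C4 with a charge of -0.44 e at the reactant end of the path and C4 with a charge of -0.29 e at the transition state. The other shows C6 with a charge of -0.44 e at the reactant end of the path and C6 with a charge of -0.34 e at the transition state.

That leaves the energies you asked about at the start. Barriers are counted from the minimum at the reactant end of the path; unless something else is named they are given in electronic energy, in the gas phase, at ωB97M-V/def2-TZVP//B3LYP-D3(BJ)/def2-SVP. The whole step comes with a 22.8 kcal/mol reaction energy in electronic energy between the minima at the two ends of the path at ωB97M-V/def2-TZVP//B3LYP-D3(BJ)/def2-SVP in the gas phase. The forecaster's guess that the triene and sulfur dioxide would lie downhill of the ring does not hold in electronic energy at this level. For the climb to the saddle point, the barrier in electronic energy above the minimum at the reactant end of the path in the gas phase, always with the saddle point and the minima on both sides as optimised at B3LYP-D3(BJ)/def2-SVP, comes to 20.2 kcal/mol at B3LYP-D3(BJ)/def2-SVP, 25.2 kcal/mol at B3LYP-D3(BJ)/def2-TZVP, 32.3 kcal/mol at M06-2X/6-31G(d), 36.2 kcal/mol at ωB97X-D/def2-TZVP and 37.3 kcal/mol at ωB97M-V/def2-TZVP. The blind forecast of 26.0 kcal/mol for the barrier in electronic energy above the minimum at the reactant end of the path at ωB97M-V/def2-TZVP//B3LYP-D3(BJ)/def2-SVP in the gas phase lies 11.3 kcal/mol under the calculated value.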